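Which bonds change in `[CH:9]#[N+:4][NH-:8].CC(=O)[C:6](C)=[CH2:5]>>CC(=O)[C@@:6]1(C)[NH:8][N:4]=[CH:9][CH2:5]1`, and what sits on the reacting atoms?

Start with the groups on those atoms. C6 carries a methyl group and an acetyl group, C5 is a methylene end with two hydrogens, C9 carries one hydrogen, and N8 carries one hydrogen. The step drawn here, read from left to right, is a 1,3-dipolar cycloaddition of a nitrile imine to an alkene. On the left, the nitrile imine is a chain of three atoms, C9, N4 and N8, with a triple bond C9-N4, a formal positive charge on N4 and a formal negative charge on N8. Its partner is a ketone whose carbon-carbon double bond C5-C6 stands next to the carbonyl group. On the right stands one neutral molecule, a ring of five atoms running C6, N8, N4, C9, C5. Two bonds are new: C9-C5 forms and N8-C6 forms. No drawn bond is gone: C5-C6 drops to a single bond, and C9-N4 drops to a double bond. The product is drawn with one configuration at C6.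

All energies are electronic energies in the gas phase; a reaction energy is the difference between the separate, relaxed molecules of the two sides; only the level of the energy changes: the geometries are those of B3LYP-D3(BJ)/def2-SVP. At B3LYP-D3(BJ)/def2-SVP this step's reaction energy is -61.4 kcal/mol; at B3LYP-D3(BJ)/def2-TZVP it is -55.0 kcal/mol; that is a shift of +6.4 kcal/mol. Within the class, over 323 counted steps, the same change of level shifts the reaction energy by +6.8 kcal/mol in the median, by +5.8 kcal/mol to +9.1 kcal/mol in eight of ten; this step is among those counted and lies inside that span. For a further step of this class, add 6.8 kcal/mol to its reaction energy at B3LYP-D3(BJ)/def2-SVP to estimate the one at B3LYP-D3(BJ)/def2-TZVP, usually to within 2.3 kcal/mol, as far as that span reaches from the median; what the margin covers is the shift's spread among the counted steps, not the error of either level. For this step the rule yields -61.4 kcal/mol plus 6.8 kcal/mol, that is -54.6 kcal/mol; the calculation at B3LYP-D3(BJ)/def2-TZVP has -55.0 kcal/mol; the difference, 0.4 kcal/mol, is inside the margin.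

How often such an estimate holds was counted on some computed cases of the class; for further cases it may hold less often.

This step's reaction energy is better taken from ωB97M-V/def2-TZVP, which on the same geometries gives -67.0 kcal/mol.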